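Which bonds change when the two molecules of `[F:4][C:3][F:2].CO[C:9]#[C:1]C(F)(F)F>>CO[C:9]1=[C:1](C(F)(F)F)[C:3]1([F:4])[F:2]` react, and what barrier does the step have? The carbene `[F:4][C:3][F:2]` has C3 as its reacting carbon, and C3 bears two fluorine atoms, F4 and F2, and no other group. In the alkyne `CO[C:9]#[C:1]C(F)(F)F`, the reacting atoms are the two carbons of the triple bond: C9 bears a methoxy group through its oxygen, and C1 bears a trifluoromethyl group. The step drawn here, read from left to right, is an addition of a singlet carbene to an alkyne (a cyclopropene forms). Both new bonds start from C3, the one carbon that the carbene brings: C3-C9 forms and C3-C1 forms. C9-C1, the triple bond of the alkyne, drops to a double bond. All the molecules are drawn neutral, and C3 has two bonds in the carbene and four in the product. The product `CO[C:9]1=[C:1](C(F)(F)F)[C:3]1([F:4])[F:2]` holds a new three-membered ring of C1, C3 and C9, with a double bond between C9 and C1, and C3 is now a ring carbon bearing F4 and F2. Barriers from the separated molecules, in electronic energy, in the gas phase, on geometries optimised at B3LYP-D3(BJ)/def2-SVP. This step's barrier reads 6.6 kcal/mol at B3LYP/def2-SVP and 2.6 kcal/mol at B3LYP-D3(BJ)/def2-SVP, a move by -4.0 kcal/mol. Over 112 steps of the class, computed alike, that change has a median of -4.4 kcal/mol; its middle eight tenths run from -5.2 kcal/mol to -3.6 kcal/mol: this step lies inside that span. Take the barrier at B3LYP/def2-SVP of a next step computed alike and add the median of its class; the barrier at B3LYP-D3(BJ)/def2-SVP should lie within 0.8 kcal/mol of that: for eight of ten or more of the counted steps the allowance was enough. Taken as it is, this step's barrier at B3LYP/def2-SVP misses the one at B3LYP-D3(BJ)/def2-SVP by 4.0 kcal/mol; after the median is added the sum, 2.2 kcal/mol, stands 0.4 kcal/mol away, within the allowance. This step is itself among the 112 steps counted.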